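Look with me at the groups around the reacting atoms in `C[C:8](=O)[CH:5](N)[C:4](=[O:7])[NH2:3]`. C5 carries an amino group and a hydrogen, and it stands between two carbonyl carbons: C8 of an acetyl group, with its methyl group and its oxygen, and C4 of a primary amide, with O7 and the amino nitrogen N3. The reaction as drawn is `C[C:8](=O)[CH:5](N)[C:4](=[O:7])[NH2:3]>>N[CH:5]=[C:4]=[O:7].C[C:8](=O)[NH2:3]`. What changes in this step is this: a carbon-nitrogen bond forms, a carbon-carbon bond breaks, a carbon-nitrogen bond breaks and a carbon-carbon single bond becomes a double bond; the class of this step holds steps that start from one molecule, taken from two public data sets and computed anew, that share one pattern of such changes with it. The sorting looks at the changing bonds and at which of them share an atom, at nothing beyond in the molecule; the members hold up to 10 non-hydrogen atoms. What happens to this molecule? It comes apart into two molecules, and N3 is the atom that changes partner. Which bonds break? C4-N3 breaks, and C5-C8 breaks. Which bond is new? C8-N3 forms, and this joins the amide nitrogen to the acetyl carbon. At the saddle point, four of the five labelled atoms form a ring, and O7 lies outside it. What do you get at the end? C8 now bears N3 where C5 stood, which makes acetamide, `CC(N)=O`. C5-C4 rises to a double bond, which gives the aminoketene `N[CH:5]=[C:4]=[O:7]`, where C5 bears the amino group and a hydrogen and C4 bears O7 alone. Both barriers are electronic energies in the gas phase, counted from the minimum at the reactant end of the path, on geometries from B3LYP-D3(BJ)/def2-SVP. -1.5 kcal/mol: by so much this step's barrier moves from B3LYP/def2-SVP, 62.0 kcal/mol, to B3LYP-D3(BJ)/def2-SVP, 60.5 kcal/mol. Of its class 419 steps are computed alike: for them that move has a median of -0.5 kcal/mol, and eight of ten lie between -1.5 kcal/mol and +0.1 kcal/mol: this step lies at the lower edge of that span. The class's median move is small, -0.5 kcal/mol, so it is the allowance that counts; the barrier at B3LYP-D3(BJ)/def2-SVP of a next step computed alike is estimated by its barrier at B3LYP/def2-SVP with the class's median added, give or take 1.0 kcal/mol: it held in eight of ten or more of these steps. Taken as it is, this step's barrier at B3LYP/def2-SVP misses the one at B3LYP-D3(BJ)/def2-SVP by 1.5 kcal/mol; the sum with the median, 61.5 kcal/mol, is 1.0 kcal/mol off, within the allowance. This step is one of the 419 steps counted.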